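`COc1cccc([C:4]#[N+:1][CH-:6]/[C:3](C)=[N:9]/C)c1`

Which of the bonds C4-N9, C4-N1, C3-N9 and C6-C3 have to be made or broken in `COc1cccc([C:4]#[N+:1][CH-:6]/[C:3](C)=[N:9]/C)c1>>COc1cccc(-[c:4]2[n:9](C)[c:3](C)[cH:6][n:1]2)c1`, and what stands on the atoms that carry them?

As drawn, from left to right, this step is a ring closure of a C-imidoyl nitrile ylide to an imidazole.

The drawing has one new bond, C4-N9, and no bond breaks. The reactant is an open chain. C4 carries the aryl group and is triply bonded to N1, which bears a formal positive charge. N1 is joined to C6, a carbon with one hydrogen and a formal negative charge. C6 is joined to C3, which carries a methyl group and is double bonded to N9, and N9 bears a second methyl group. The aryl group is a phenyl ring with a methoxy group meta to C4. The new bond joins C4 to N9 and closes a five-membered ring of C4, N9, C3, C6 and N1. In one Kekulé drawing of the product, C4-N1 is a double bond where the reactant has a triple bond, C3-N9 drops to a single bond, and C6-C3 rises to a double bond. N1 carries no substituent in the product, and the product has no formal charges.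

The barriers told here are electronic energies, all at B3LYP-D3(BJ)/def2-SVP; a barrier is counted from the reactant at its lowest located minimum; the geometries are those optimised in the gas phase, and a solvent model enters by single-point energies on them. For this step a barrier of 1.3 kcal/mol in the gas phase stands beside one of 1.6 kcal/mol in a conductor-like polarizable continuum model of toluene: the change of medium shifts the barrier by +0.3 kcal/mol. Taking the 64 counted steps of the class together, this change of medium moves the barrier by +0.5 kcal/mol in the median; +0.2 kcal/mol to +0.8 kcal/mol covers eight of ten steps; this step is one of the counted; it lies within that span. Where a further step of this class comes in, to get the barrier in the conductor-like model of toluene, add 0.5 kcal/mol to the one in the gas phase; the margin that goes with the estimate is 0.3 kcal/mol, the span's greatest distance from the median; what the margin covers is the shift's spread among the counted steps, not a model's error; the margin of this class is larger than half of its median shift (0.3 kcal/mol against 0.5 kcal/mol): in eight of ten counted steps the barrier shifts the same way, by +0.2 kcal/mol at one end and +0.8 kcal/mol at the other. Worked through for this step, 1.3 kcal/mol plus 0.5 kcal/mol equals 1.8 kcal/mol, while the conductor-like model of toluene gives 1.6 kcal/mol; the gap, 0.2 kcal/mol, lies inside the margin; with nothing added the gap would be 0.3 kcal/mol.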